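Before any number is trusted, the bonds have to be named. In `C/[C:6]([OH:9])=[C:4](\C)[C:5](N)=O` the hydroxyl oxygen O9 stands on C6, and the amide carbon C5 stands on C4, the other end of the carbon-carbon double bond. The products are `C[C:6]#[C:4]C` and `N[C:5](=O)[OH:9]`. To get there, C5-O9 forms, C5-C4 breaks and C6-O9 breaks. One bond is made and two are lost in the same step. C6-C4, drawn double in the reactant, is drawn triple in the alkyne. The hydroxyl group keeps its hydrogen and ends up on the amide carbon; the two methyl groups stay where they are, one on C6 and one on C4.

What shape must the saddle point take? The atoms that exchange partners are C4, C5, O9 and C6, and at the transition state the reacting atoms form a ring of four atoms.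

What has to be known next is how the structures were obtained. The saddle point and the minima on both sides of it were optimised at B3LYP-D3(BJ)/def2-SVP in the gas phase, and every other level was applied as a single point on those same structures. A sceptic then has three questions. How high is the climb at the geometry's own level? What do the other levels give for the same climb? And by how much does each of them differ from the starting value?

A convention comes before any answer: energies are given in electronic energy at B3LYP-D3(BJ)/def2-SVP in the gas phase, unless something else is named, and a barrier is counted from the minimum at the reactant end of the path.

How high, then, is the barrier from `C/C(O)=C(\C)C(N)=O` to the four-membered saddle point? For the whole set of levels, with the saddle point and the minima on both sides kept as optimised at B3LYP-D3(BJ)/def2-SVP, the barrier in electronic energy above the minimum at the reactant end of the path in the gas phase comes to 98.0 kcal/mol at B3LYP-D3(BJ)/def2-SVP, 97.4 kcal/mol at B3LYP/def2-SVP, 96.4 kcal/mol at M06-2X/def2-TZVP and 94.1 kcal/mol at ωB97M-V/def2-TZVP.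

A barrier says nothing yet about where the path ends, and that is a separate question. At the level of the optimisation, the two products lie at a 34.7 kcal/mol reaction energy in electronic energy between the minima at the two ends of the path at B3LYP-D3(BJ)/def2-SVP in the gas phase. With the dispersion term left off, the calculation finds a 32.4 kcal/mol reaction energy in electronic energy between the minima at the two ends of the path at B3LYP/def2-SVP//B3LYP-D3(BJ)/def2-SVP in the gas phase. The next level in the series yields a 28.2 kcal/mol reaction energy in electronic energy between the minima at the two ends of the path at M06-2X/def2-TZVP//B3LYP-D3(BJ)/def2-SVP in the gas phase. The remaining one comes out with a 30.1 kcal/mol reaction energy in electronic energy between the minima at the two ends of the path at ωB97M-V/def2-TZVP//B3LYP-D3(BJ)/def2-SVP in the gas phase.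

Now the shifts of the barrier against the geometry's own level, taken in the same order. What does leaving off the dispersion term do? Here, in electronic energy in the gas phase, the change from B3LYP-D3(BJ)/def2-SVP to B3LYP/def2-SVP//B3LYP-D3(BJ)/def2-SVP moves the barrier, counted from the minimum at the reactant end of the path, by 0.6 kcal/mol, which counts as about the same. What of the second level? For that one, in electronic energy in the gas phase, the change from B3LYP-D3(BJ)/def2-SVP to M06-2X/def2-TZVP//B3LYP-D3(BJ)/def2-SVP lowers the barrier, counted from the minimum at the reactant end of the path, by 1.6 kcal/mol. And for the third, in electronic energy in the gas phase, the change from B3LYP-D3(BJ)/def2-SVP to ωB97M-V/def2-TZVP//B3LYP-D3(BJ)/def2-SVP lowers the barrier, counted from the minimum at the reactant end of the path, by 3.9 kcal/mol.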